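`C/[C:9]([CH3:5])=[CH:8]/[CH:3]=[N:6]/c1ccco1`

Start with the left-hand molecule and the groups around the atoms that react. N6 carries a furan ring, joined through the ring carbon next to the ring oxygen, and it is double-bonded to C3. At the other end of the chain, C9 carries two methyl groups; one of them is C5, which holds H5 among its three hydrogens. Between C3 and C9 stands C8, and the two chain carbons C3 and C8 each bear one hydrogen. The reaction as drawn is `C/[C:9]([CH3:5])=[CH:8]/[CH:3]=[N:6]/c1ccco1>>C[C:9](=[CH2:5])/[CH:8]=[CH:3]\[NH:6]c1ccco1`. As drawn, from left to right, this step is a [1,5] sigmatropic shift of hydrogen from a methyl group, cis to the imine carbon and facing the lone pair of nitrogen, to the nitrogen of a 1-azadiene, giving a dienamine. The left side is one molecule and the right side is one molecule, with the same atoms in both. The reactant has an open chain of five heavy atoms from C5 to N6, with the furan ring at its nitrogen end. Across C3-N6 the furan ring stands trans to C8 in the drawing. On the product side H5-N6 is new, and H5-C5, present on the left, is gone. C5-C9 rises to a double bond, leaving C5 as a methylene end beside the remaining methyl group on C9. C9-C8 drops to a single bond. C8-C3 rises to a double bond, drawn with C9 and N6 cis across it. C3-N6 drops to a single bond. N6 ends with three single bonds, to C3, to the former H5 and to the furan ring, and neither side carries a formal charge. Geometries, harmonic frequencies and energies are all computed at B3LYP-D3(BJ)/def2-SVP in the gas phase; both reaction energies are differences between the reactant and the product, each at its lowest located minimum, product side less reactant side; throughout this class one molecule becomes another. This step has an electronic reaction energy of 8.7 kcal/mol; with zero-point energy it stands at 9.3 kcal/mol: a correction of +0.6 kcal/mol. Zero-point energy is what vibrations hold even at absolute zero; no molecule is gained or lost here, so the correction reflects stiffer or softer vibrations, not more or fewer of them. Taking every class together, over 14,077 computed steps in which one molecule becomes another, none larger than 26 non-hydrogen atoms, around a median of 0.0 kcal/mol, four in five of the corrections lie from -0.9 kcal/mol to +1.8 kcal/mol; a step of an unknown class can go by its electronic reaction energy alone, give or take 1.8 kcal/mol. The 71 steps counted for this class have their median correction at +0.9 kcal/mol, and four in five of the corrections lie between +0.8 kcal/mol and +1.2 kcal/mol; this step lies under that range. On a further step of the class the estimate of the reaction energy with zero-point energy is its electronic reaction energy plus 0.9 kcal/mol, give or take 0.3 kcal/mol, that range's farthest reach from its median; both margins are on the correction between the two kinds of energy, neither on the level's own error. Worked on this step, the rule by the count of molecules keeps 8.7 kcal/mol; computed: 9.3 kcal/mol; 0.6 kcal/mol apart, inside the count's margin of 1.8 kcal/mol. Worked with the class's median, 8.7 kcal/mol plus 0.9 kcal/mol comes to 9.6 kcal/mol, 0.3 kcal/mol from the computed 9.3 kcal/mol, inside the class's margin of 0.3 kcal/mol; here the class's rule comes nearer; a step beyond the end of the class's range that lies nearer the median can still lie inside the class's margin, which is that range's longer side.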